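How high is the barrier when the rings of these compounds turn past each other? I went back to the drawings before looking at any energy.

Take `c1c(c[cH:7][c:6](-[c:8]2[c:4](n3c([n:1]2)nccc3)NC2CCCCC2)[c:2]1[C:3]([F:5])(F)F)Br`, molecule A, where C6-C8 joins a benzene ring to the five-membered ring of a fused pair; that five-membered ring shares an edge with a pyrimidine ring. Set beside it `n1c(cccc1)-c1cccc(c1)[C:16]([NH:19][c:11]1[c:14](-[c:17]2[c:13](ncc[cH:12]2)[O:15]C)[c:10](ccc1)C(F)(F)[F:18])=O`, molecule B, where C17-C14 joins a pyridine ring to a benzene ring. Both bonds are single bonds between aromatic rings, with ring atoms on either flank. The difference lies in the rings themselves: molecule A pairs a six-membered ring with a five-membered one, while molecule B pairs two six-membered rings. The step, each time, is a biaryl-type turn through the plane. That is the motion I care about here, and the only one this note covers. The coordinates and energies come from a neural network potential named OrbMol v2.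

Now take a pencil to the first drawing. Of the four atoms beside the axis of molecule A, C7 bears a hydrogen, C2 bears a trifluoromethyl group, N1 is bare and C4 bears a nitrogen substituent. That substituent on C4 is an amine carrying a cyclohexane ring, and a bromine atom sits across the benzene ring from C6. Follow the rings through the turn and the partners pair up. At the saddle point C2 of molecule A faces N1 and C7 faces C4. At the saddle point, where C2 of molecule A meets N1, F5···N1 is down to 2.69 Å. The group joined through C3-C2 of molecule A turns as well. Read the angle next. The twist of one ring against the other of molecule A is about 60° at the start, 11° in the transition state and about 55° at the end.

Now the energies. Barriers start from the first minimum, as gas-phase electronic energy. The path here is a climb of 7.5 kcal/mol to the saddle point for molecule A. A single starting conformer stands behind each barrier. I keep that in mind when I read the figure. End minus start of molecule A is 0.7 kcal/mol, too little to call one the lower.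

The second drawing reads differently. Next to the axis of molecule B, C12 bears a hydrogen, C13 bears a methoxy group, C10 bears a trifluoromethyl group and C11 bears a nitrogen substituent. The methoxy group sits beside the ring nitrogen of the pyridine, and the nitrogen on C11 belongs to an amide, with N19-C16 leading to a benzene ring that carries a further pyridine ring. Going through the plane brings C13 of molecule B past C10 and C12 past C11. At the saddle point, where C13 of molecule B meets C10, O15···F18 is down to 2.48 Å. Where C12 of molecule B passes C11, the nearest approach is H12···N19 at 2.20 Å. C11-N19 of molecule B turns as well on the way. The angle C13-C17-C14 of molecule B goes from 121° at the start to 128° at the saddle point and to 121° at the end. At the start the angle between the two ring planes of molecule B is about 80°, at the saddle point 12°, at the end about 85°. At the transition state the torsion C13-C17-C14-C11 of molecule B comes to 176°. This turn takes a climb of 35.6 kcal/mol to the saddle point for molecule B, against 34.2 kcal/mol for the reverse step of molecule B. Counted from the start, the final form of molecule B is 1.4 kcal/mol higher. The potential mimics ωB97M-V with def2-TZVPD. Each path here comes from that same treatment. Each molecule has one computed transition state here, and others may exist. Set the two climbs side by side. Molecule A passes over a barrier 28.1 kcal/mol lower than that of molecule B. Read that gap with the whole drawings in hand. These molecules differ in more than the groups beside the axis.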